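`c1ccc([C@H:7]2[CH:8]=[CH:5][CH2:2][N:6]=[N:4]2)nc1>>c1ccc(/[CH:7]=[CH:8]/[CH:5]=[CH2:2])nc1.[N:4]#[N:6]`

`c1cc([C@H:7]2[CH:8]=[CH:5][CH2:2][N:6]=[N:4]2)co1>>c1cc(/[CH:7]=[CH:8]/[CH:5]=[CH2:2])co1.[N:4]#[N:6]`

As drawn, from left to right, either reaction is a retro-Diels-Alder loss of dinitrogen from a 3,6-dihydropyridazine to a diene.

The single change between the two structures is the ring carried by C7: a 2-pyridyl group in one, a 3-furyl group in the other. Each reactant is a six-membered ring of four carbons and two nitrogens, running C7, C8, C5, C2, N6, N4 and back to C7. N4 and N6 are joined by a double bond, as are C8 and C5; C2 is a methylene carbon, and C7 is a stereocentre bearing one hydrogen. In both the 2-pyridyl member and the 3-furyl member, C7-N4 and C2-N6 break, and no bond forms between atoms that were apart. C7-C8 rises to a double bond, as does C5-C2, while C8-C5 drops to a single bond and N6-N4 becomes the triple bond of dinitrogen. The varied group sits on C7 itself, an atom that loses a bond. In the 2-pyridyl member, C7 is attached to the ring carbon next to the pyridine nitrogen; in the 3-furyl member, to a ring carbon one atom removed from the furan oxygen. The products are dinitrogen and a four-carbon diene running C7, C8, C5, C2, with a methylene end at C2 and the ring still on C7.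

Gaps of 1.0 kcal/mol or less are left uncalled; both kinds of energy are asked on one set of geometries, optimised at B3LYP-D3(BJ)/def2-SVP, with the harmonic frequencies from there; every barrier below is computed at B3LYP-D3(BJ)/def2-SVP in the gas phase; both members' barriers are counted from the reactant at its lowest located minimum; the free energies are for 298.15 K, each molecule taken as an ideal gas at 1 atm.

The barriers in electronic energy are 6.4 kcal/mol for the 2-pyridyl member and 5.8 kcal/mol for the 3-furyl member; with 0.6 kcal/mol between the two, the barriers are too close to call.

For the 2-pyridyl member the barrier in free energy is 5.0 kcal/mol, for the 3-furyl member it is 3.9 kcal/mol; between the two lies a gap of 1.1 kcal/mol, the 3-furyl member being the lower.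

From electronic energy to free energy the 2-pyridyl member's barrier moves by -1.4 kcal/mol and the 3-furyl member's by -1.9 kcal/mol; with its sign, as the 3-furyl member's barrier less the 2-pyridyl member's, the gap reads -0.6 kcal/mol and then -1.1 kcal/mol: a move of 0.5 kcal/mol.

Taking the counted pairs of the class together, 315 pairs of 253 reactions, the median size of a barrier's move is 1.8 kcal/mol, that of a gap's move 0.4 kcal/mol; 0.7 kcal/mol or less holds for eight of ten gaps; of the 144 pairs whose gap is called in electronic energy, the order is kept in free energy by 120, turned round by none and too close to call for 24; this pair is among those counted.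

When a further pair of the class is taken up, the gap in free energy is usually found within 0.7 kcal/mol of the gap in electronic energy; a single barrier is another matter: its median move, 1.8 kcal/mol, is at least twice the gap's, 0.4 kcal/mol; these numbers are on the change of the kind of energy alone, not on how true the harmonic treatment is.

This pair's own move of the gap, 0.5 kcal/mol, lies within the 0.7 kcal/mol of eight in ten; the order of the two is too close to call in electronic energy and called in free energy, with the 3-furyl member the lower.

How often such an estimate holds was counted on some computed cases of the class; for further cases it may hold less often.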